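What the forecaster had in front of it was a drawing and a short list: the structures, the bonds that change, the level, the medium and the questions asked. It was given no number of the calculation, neither an energy nor a distance.

The step as drawn is `N#C[C:6]1=[C:8](Cl)[C@H:5]2O[C@@H:2]1[CH:3]=[CH:9]2>>N#C[C:6]#[C:8]Cl.o1[cH:5][cH:9][cH:3][cH:2]1`. The step drawn here, read from left to right, is a retro-Diels-Alder loss of an alkyne from a 7-oxanorbornadiene to a furan. In the reactant `N#C[C:6]1=[C:8](Cl)[C@@H:5]2[CH:9]=[CH:3][C@H:2]1O2`, C2 and C5 are the bridgeheads. The oxygen links them directly, C3 and C9 form a two-carbon bridge with a double bond, and C6 and C8 form a second two-carbon bridge with a double bond. C6 bears the cyano group and C8 bears the chlorine. Two bonds break, C5-C8 and C2-C6. The fragments are `N#C[C:6]#[C:8]Cl`, in which C6 and C8 are joined by a triple bond, and `[cH:3]1[cH:9][cH:5]o[cH:2]1`, in which the oxygen, C2, C3, C9 and C5 make up the five-membered ring.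

The forecaster reasoned that forming the furan ring and splitting one molecule into two would drive the step. The forecaster thought that stretching a fully bonded framework would stand against these gains. It reasoned that an estimate of the barrier would have to weigh the two. The forecaster argued that the two breaking bonds would stretch unequally. It reasoned that the cyano group on C6 would act as the stronger acceptor, whereas the chlorine on C8 would be a weaker one. C2-C6 should therefore be the more advanced bond and the longer one, and C5-C8 should stay the shorter. The forecaster reasoned that the furan ring would pay off only once the bonds had stretched, and that the transition state would be central.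

The setting, unless another is named: free energy (harmonic, 1 M), PBE0-D3(BJ)/def2-TZVP//B3LYP-D3(BJ)/def2-SVP, the gas phase, with a barrier measured from the minimum at the reactant end of the path. For the step as a whole, the calculation has a 15.3 kcal/mol reaction energy between the minima at the two ends of the path, in free energy (harmonic, 1 M) at PBE0-D3(BJ)/def2-TZVP//B3LYP-D3(BJ)/def2-SVP in the gas phase. On the geometries optimised at B3LYP-D3(BJ)/def2-SVP, the saddle point's and those of the minima on both sides, the barrier in free energy (harmonic, 1 M) above the minimum at the reactant end of the path in the gas phase comes to 30.7 kcal/mol at B3LYP-D3(BJ)/def2-SVP, 31.7 kcal/mol at B3LYP/6-31G(d), 36.2 kcal/mol at M06-2X/6-311+G(d,p), 39.3 kcal/mol at ωB97X-D/6-311+G(d,p) and 36.3 kcal/mol at PBE0-D3(BJ)/def2-TZVP. The blind forecast of 29.0 kcal/mol for the barrier in free energy (harmonic, 1 M) above the minimum at the reactant end of the path at PBE0-D3(BJ)/def2-TZVP//B3LYP-D3(BJ)/def2-SVP in the gas phase came out 7.3 kcal/mol too low. The barrier, counted from the reactant at its lowest located minimum, falls by 1.1 kcal/mol on the way from the gas phase into a conductor-like polarizable continuum model of acetonitrile, at B3LYP-D3(BJ)/def2-SVP, in electronic energy. The barrier, counted from the reactant at its lowest located minimum, moves by 0.1 kcal/mol on the way from the gas phase into the SMD (solvation model based on density) continuum model of toluene, at B3LYP-D3(BJ)/def2-SVP, in electronic energy: the two values count as about the same.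

Now the geometry. The saddle point carries a single imaginary frequency of 415i cm-1, and the path runs in one stage. The two breaking bonds start from a C5-C8 distance of 1.55 Å at the reactant end of the path and a C2-C6 distance of 1.57 Å. The optimised saddle point has a C5-C8 distance of 1.92 Å at the transition state. The forecast of 2.15 Å for C5-C8 came out 0.23 Å too long. The other breaking bond comes out with a C2-C6 distance of 2.55 Å. The forecast of 2.30 Å for C2-C6 came out 0.25 Å too short.

How far each bond has travelled needs a scale, and here the charges are IAO charges and the bond orders are of Wiberg's kind, in the IAO basis, at B3LYP-D3(BJ)/def2-SVP. The bond order of C5-C8 at the transition state, 0.50, is larger than that of C2-C6, 0.21. Along the bridge and the ring, the saddle point has a C6-C8 bond order of 2.19 at the transition state and a C5-C9 bond order of 1.25. C5-C8 has covered 47% of the way to its product bond order, and C2-C6 has covered 77% of the way to its product bond order. On average the two breaking bonds stand at 62% of their change in bond order. The blind forecast that the transition state would be central does not hold: the saddle point is late.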